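`Br[C:1]#[CH:2].Cl[B:9](Cl)[Cl:5]>>Cl[B:9](Cl)/[CH:2]=[C:1](/Br)[Cl:5]`

`FC(F)(F)[C:1]#[CH:2].Cl[B:9](Cl)[Cl:5]>>FC(F)(F)/[C:1](=[CH:2]/[B:9](Cl)Cl)[Cl:5]`

Read from left to right, both reactions drawn here are of one class: each is a haloboration of an alkyne, boron and the halogen adding to one side over four centres.

In both reactions boron trichloride is the partner, and its boron, B9, starts with three chlorines, one of them Cl5. In both, the other partner is an alkyne with a triple bond between C1 and C2, where C2 carries a hydrogen and C1 carries a substituent. Two bonds form and one breaks, at the same atoms in each reaction. C2-B9 forms, joining the boron to the carbon that holds the hydrogen. C1-Cl5 forms at the other alkyne carbon. B9-Cl5 breaks, which moves that chlorine from boron to carbon. The C2-C1 triple bond is drawn as a double bond in the products. One group is changed: the substituent on C1. The bromo member has a bromine atom there, and the trifluoromethyl member has a trifluoromethyl group, bound through its own carbon. Either way the group stands directly on C1, an atom that takes on a new bond, and one atom away from C2. Neither group is drawn with a bond that changes. Each product is an alkene: C2 holds a hydrogen and a dichloroboryl group, with two chlorines left on B9, and C1 holds Cl5 and the bromine or the trifluoromethyl group.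

The barriers are told at B3LYP-D3(BJ)/def2-SVP, in the gas phase, all of them; no structure is optimised anew for the other kind of energy: geometries and harmonic frequencies are those of B3LYP-D3(BJ)/def2-SVP; both members' barriers are counted from the separated molecules; which barrier is the lower is said only for gaps over 1.0 kcal/mol; a free energy here means 298.15 K and an ideal gas at 1 atm for every molecule; the free energy, unlike the electronic energy, counts that two separate molecules give up free motion to reach one saddle point.

The bromo member's barrier stands at 13.3 kcal/mol and the trifluoromethyl member's at 19.8 kcal/mol in electronic energy: the two lie 6.5 kcal/mol apart, and the bromo member has the lower barrier.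

The barriers in free energy are 23.7 kcal/mol for the bromo member and 30.9 kcal/mol for the trifluoromethyl member: the bromo member has the lower one, by 7.2 kcal/mol.

From electronic energy to free energy the bromo member's barrier moves by +10.4 kcal/mol and the trifluoromethyl member's by +11.1 kcal/mol; the trifluoromethyl member's barrier less the bromo member's makes a gap of +6.5 kcal/mol before the change and of +7.2 kcal/mol after, a move of 0.7 kcal/mol.

Over 35 counted pairs, made of 39 reactions of this class, a single barrier moves by a median of 12.2 kcal/mol, the gap of a pair by a median of 0.5 kcal/mol, signs left aside; eight of ten gaps keep within 1.0 kcal/mol; 30 of the pairs have a gap that is called in electronic energy: in free energy the order is kept in 29 of these, turned round in none and too close to call in 1; this pair is among those counted.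

Where a further pair of the class comes in, the gap in electronic energy stands for the gap in free energy, give or take 1.0 kcal/mol in eight cases of ten; a single barrier is another matter: its median move, 12.2 kcal/mol, is at least twice the gap's, 0.5 kcal/mol; these numbers leave aside how near the harmonic treatment comes to the truth.

This pair's gap moves by 0.7 kcal/mol, within the 1.0 kcal/mol that eight of ten keep; the order of the two holds, with the bromo member the lower in electronic energy as in free energy.

How often such an estimate holds was counted on some computed cases of the class; for further cases it may hold less often.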